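We begin with what the forecaster could see: the structures, the bonds that change, the level and the medium. What it could not see was any number from the calculation. Here is the step on the board: `C[CH:1](C)[C@@:2](C)(N)[CH:4]=O>>C[C:1](C)=[C:2](C)N.O=[CH2:4]`. C2 has no hydrogen. It bears a methyl group, an amino group, the formyl carbon C4 and the isopropyl carbon C1, and C1 holds H1 and two methyl groups. Reading across the arrow, we see that C4-H1 forms, C1-H1 breaks, C2-C4 breaks, and C2-C1 rises to a double bond. H1, C1, C2 and C4 make up a ring of four atoms at the transition state.

The forecaster reasoned that a four-centre hydrogen transfer would be geometrically awkward. It argued that H1 would have to bridge two carbons with poor orbital overlap, and it concluded that this should push the barrier up. The forecaster reasoned too that the step would cost energy overall because the new pi bond would be weaker than the sigma bond lost. A step of that kind through a four-centre array should have its saddle point displaced toward the products. So the forecaster concluded that the transition state would be late, with C2-C4 largely broken. H1 was expected to stand roughly midway in its transfer, a shade closer to C1 than to C4.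

Now to the calculation. Before any energy reaches the board, the level is ωB97M-V/def2-TZVP//B3LYP-D3(BJ)/def2-SVP in the gas phase and the energies are given in electronic energy, unless something else is named; a barrier is counted from the minimum at the reactant end of the path. The saddle point on this path has a single imaginary frequency of 971i cm-1. C1-H1 makes up 78% of the stretching of the three forming and breaking bonds in the imaginary mode, C4-H1 makes up 16% of the stretching of the three forming and breaking bonds in the imaginary mode, and C2-C4 makes up 6% of the stretching of the three forming and breaking bonds in the imaginary mode.

How high is that saddle point? The calculation gives a barrier in electronic energy above the minimum at the reactant end of the path at ωB97M-V/def2-TZVP//B3LYP-D3(BJ)/def2-SVP in the gas phase that comes to 67.1 kcal/mol. The blind forecast of 70.0 kcal/mol for the barrier in electronic energy above the minimum at the reactant end of the path at ωB97M-V/def2-TZVP//B3LYP-D3(BJ)/def2-SVP in the gas phase lies 2.9 kcal/mol over the calculated value. For the step as a whole we write down a reaction energy of 21.7 kcal/mol in electronic energy between the minima at the two ends of the path at ωB97M-V/def2-TZVP//B3LYP-D3(BJ)/def2-SVP in the gas phase.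

Now the geometry, bond by bond. For C4-H1 we have a C4-H1 distance of 1.12 Å at the product end of the path, set beside a C4-H1 distance of 1.23 Å at the transition state. The forecast of 1.42 Å for C4-H1 is 0.19 Å longer than the calculated value. For C1-H1 we start from a C1-H1 distance of 1.11 Å at the reactant end of the path and come to a C1-H1 distance of 1.69 Å at the transition state. The forecast of 1.38 Å for C1-H1 is 0.31 Å shorter than the calculated value. C1-H1 at the transition state, 1.69 Å, is longer than C4-H1, 1.23 Å. On the carbon-carbon side, the optimised structure has a C2-C4 distance of 1.52 Å at the reactant end of the path and then a C2-C4 distance of 1.69 Å at the transition state.

Bond orders and charges come next, and the bond orders are of Wiberg's kind, in the IAO basis and the charges are IAO charges, at B3LYP-D3(BJ)/def2-SVP. The board now carries a bond order of 0.65 for C4-H1 at the transition state, a bond order of 0.21 for C1-H1 and a bond order of 0.70 for C2-C4. Alongside them stands a bond order of 1.07 for C2-C1. For the charges, we set a charge of -0.09 e on C1 at the reactant end of the path beside a charge of 0.14 e on C1 at the transition state. Next to that pair go a charge of 0.27 e on C4 at the reactant end of the path and a charge of 0.10 e on C4 at the transition state. For the migrating hydrogen we note a charge of 0.11 e on H1 at the reactant end of the path and a charge of 0.08 e on H1 at the transition state.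

How far has each bond come? C4-H1 has covered 72% of the way to its product bond order, C1-H1 has covered 78% of the way to its product bond order, and C2-C4 has covered 27% of the way to its product bond order. So C2-C4 is less broken at the transition state than the forecaster expected. On average the three forming and breaking bonds stand at 59% of their change in bond order, with a synchronicity of 0.73 at the transition state. As for the sequence, along the path C2-C4 lags behind C4-H1, and along the path C2-C4 lags behind C1-H1. Along the path the bonds change in one stage. The blind forecast that the transition state would be late does not hold: the saddle point is central.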